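Which bonds have to be made and broken in `COC(=O)[CH:7]=[N+:1]=[N-:9].C[C:5](C1CC1)=[S:4]>>COC(=O)[C@H:7]1[N:1]=[N:9][C@@:5](C)(C2CC2)[S:4]1`, and how high is the barrier of this step?

Two bonds have to be made, C7-S4 and N9-C5, while C7-N1 and S4-C5 each drop to a single bond. The step drawn here, read from left to right, is a 1,3-dipolar cycloaddition of a diazo compound to a thiocarbonyl group. The diazo compound is methyl diazoacetate. Its C7 carries one hydrogen and the methyl ester group, and it stands at one end of a chain of three atoms, C7, N1 and N9, with a formal positive charge on the middle atom N1 and a formal negative charge on the terminal atom N9. The thioketone has its reacting double bond between C5 and S4, and C5 carries a methyl group and a cyclopropyl ring. The two new bonds join the ends of the chain to the two atoms of that double bond. What is new in the product is a ring of C7, N1, N9, C5 and S4, and the formal charges are gone. S4 now links the two carbons, C7 bears its hydrogen and the ester group, C5 bears the methyl group and the cyclopropyl ring, and both carbons are stereocentres with the configuration as drawn.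

In this class two molecules meet at the saddle point; level, geometries and harmonic frequencies: B3LYP-D3(BJ)/def2-SVP; ideal gases, 298.15 K, 1 atm each; barriers count from the separated molecules. To the electronic barrier are added the changes in zero-point energy and thermal enthalpy and the entropy term, which is minus the temperature times the change in entropy. This step's barrier goes from 6.9 kcal/mol in electronic energy to 21.5 kcal/mol in free energy: by +14.6 kcal/mol. Two molecules become one unit at the saddle point, so free motion turns into vibration: the entropy term alone comes to +13.9 kcal/mol. 44 of this class's steps give a median correction of +14.4 kcal/mol; their middle four fifths span +13.7 kcal/mol to +14.9 kcal/mol; the step told here lies inside that range. For a further step of the class: its electronic barrier plus 14.4 kcal/mol, margin 0.7 kcal/mol: enough in at least four of five counted steps. Tried on this step: 6.9 kcal/mol and 14.4 kcal/mol add up to 21.3 kcal/mol; the calculation gives 21.5 kcal/mol: 0.2 kcal/mol off, inside the margin.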